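Question: for the step `C[C:1](C)(c1ccoc1)[C:5](=[O:7])[N-:6][Br:9]>>C[C:1](C)(c1ccoc1)[N:6]=[C:5]=[O:7].[Br-:9]`, where does the transition state lie, how high is the barrier, and in which sequence do the bonds change?

Answer. The reactant `C[C:1](C)(c1ccoc1)[C:5](=[O:7])[N-:6][Br:9]` is an anion. C1 is a carbon with four carbon neighbours: two methyl groups, a furan ring and the carbonyl carbon C5. C5 carries the doubly bonded O7 and also N6. N6 holds the formal negative charge and carries Br9.

The step drawn here, read from left to right, is a Hofmann rearrangement of an N-haloamide anion to an isocyanate and a halide ion.

The products as drawn are `C[C:1](C)(c1ccoc1)[N:6]=[C:5]=[O:7]` and `[Br-:9]`. In the isocyanate, C1 stands on N6, and N6 and O7 both sit on C5. Two bonds break, C1-C5 and N6-Br9, and one new bond forms, C1-N6. C5-N6 rises to a double bond. C1 therefore passes from C5 to N6, and Br9 leaves as the bromide ion, taking the negative charge with it. All of this can be read from the drawings; the energies and the sequence of events need the calculation.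

The setting, unless another is named: electronic energy, B3LYP-D3(BJ)/ma-def2-SVP (with p functions on hydrogen), a conductor-like polarizable continuum model of water, with a barrier measured from the minimum at the reactant end of the path; the geometries were optimised in that medium too. The bond orders are of Wiberg's kind, in the IAO basis and the charges are IAO charges.

Look at C1-N6, C1-C5 and N6-Br9: once 25% of the stretch of the path in which the bonds change lies behind, the electronic energy at B3LYP-D3(BJ)/ma-def2-SVP (with p functions on hydrogen) in a conductor-like polarizable continuum model of water has come to 11.4 kcal/mol above the minimum at the reactant end of the path; C1-N6 measures 2.33 Å (bond order 0.11), C1-C5 measures 1.76 Å (0.62), N6-Br9 measures 2.39 Å (0.55).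

Where does the transition state lie? The transition state is reached at 32% of the stretch of the path in which the bonds change.

How high is it? The calculation gives a barrier that comes to 12.4 kcal/mol in electronic energy above the minimum at the reactant end of the path at B3LYP-D3(BJ)/ma-def2-SVP (with p functions on hydrogen) in a conductor-like polarizable continuum model of water. Beside it stands a barrier that comes to 19.3 kcal/mol in electronic energy above the minimum at the reactant end of the path at ωB97M-V/def2-TZVP//B3LYP-D3(BJ)/ma-def2-SVP (with p functions on hydrogen) in a conductor-like polarizable continuum model of water.

How far have the bond changes come at this point? Judged by how far the bond changes have come, the transition state is early.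

How does C1-N6 stand against the two breaking bonds at the transition state? C1-C5 is further along than C1-N6 at the transition state, and N6-Br9 is further along than C1-N6 at the transition state.

Do the bonds change together or one after the other? Along the path C1-C5 changes before C1-N6, and along the path C1-N6 lags behind N6-Br9. Along the path the bonds change in one stage.

At which points of the stretch does each of the three bonds reach the middle of its change? N6-Br9 reaches half of its change at 29% of the stretch of the path in which the bonds change; C1-C5 reaches half of its change at 34% of that stretch; C1-N6 reaches half of its change at 68% of that stretch.

Look again at C1-N6, C1-C5 and N6-Br9: once 100% of the stretch of the path in which the bonds change lies behind, the electronic energy at B3LYP-D3(BJ)/ma-def2-SVP (with p functions on hydrogen) in a conductor-like polarizable continuum model of water has come to 31.2 kcal/mol below the minimum at the reactant end of the path; C1-N6 measures 1.54 Å (bond order 0.83), C1-C5 measures 2.23 Å (0.04), N6-Br9 measures 3.25 Å (0.01).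

At 100% of that stretch the path is not yet at its end: the energy there lies 14.5 kcal/mol above the minimum at the product end of the path. The step comes out with a reaction energy that comes to -45.7 kcal/mol in electronic energy between the minima at the two ends of the path at B3LYP-D3(BJ)/ma-def2-SVP (with p functions on hydrogen) in a conductor-like polarizable continuum model of water.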